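The bond to be made in `CC[C:5](=[CH2:1])[N-:3][N+:4]#[C:8]C>>CC[C:5]1=[N:3][N:4]=[C:8](C)[CH2:1]1` is C8-C1.

The step drawn here, read from left to right, is a 1,5-electrocyclisation of an N-vinyl nitrile imine.

What is the reactant? It is an open chain with formal charges on two neighbouring atoms: N3 carries the negative charge and N4 the positive one. N4 is triple-bonded to C8, which bears a methyl group. N3 is also bonded to C5, and C5 carries an ethyl group and a double bond to the methylene end C1.

What is the product? It is a neutral five-membered ring of C5, N3, N4, C8 and C1, with C1 as a ring methylene between C5 and C8.

Which bonds are gone, and which others change as drawn? No atom leaves its partner. C5-C1 drops to a single bond, C8-N4 drops to a double bond, and N3-C5 rises to a double bond.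

Electronic energies in the gas phase are used throughout; a reaction energy is the difference between the reactant and the product, each at its lowest located minimum; the two levels differ in how the energy is computed, not in the structures: the geometries are those of B3LYP-D3(BJ)/def2-SVP.

From B3LYP-D3(BJ)/def2-SVP to ωB97M-V/def2-TZVP this step's reaction energy goes from -40.0 kcal/mol to -50.9 kcal/mol, a shift of -10.9 kcal/mol.

For this class (133 counted steps), the shift has a median of -11.2 kcal/mol, eight of ten from -12.4 kcal/mol to -10.3 kcal/mol; among those counted, this step lies inside that span.

As to a further step of the class, take 11.2 kcal/mol off the value at B3LYP-D3(BJ)/def2-SVP, and the result estimates that step's reaction energy at ωB97M-V/def2-TZVP, with a margin of 1.2 kcal/mol, that span's farthest reach from its median; it is the shift's spread that the margin measures: how near either level comes to the true value is another matter.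

On this step: -40.0 kcal/mol less 11.2 kcal/mol gives -51.2 kcal/mol; at ωB97M-V/def2-TZVP the calculation gives -50.9 kcal/mol; the difference, 0.3 kcal/mol, is inside the margin.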